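How do I think through this step, `c1cc([C@H]2[C@@H]3C[N:5](CC)CC[C@]3(OC(=C2C#N)N)OC)ccc1C.C[CH2:6][Br:1]>>[C@]12(OC)OC(=C(C#N)[C@H]([C@@H]1C[N+:5](CC)([CH2:6]C)CC2)c1ccc(C)cc1)N.[Br-:1]`, from the drawing alone?

Begin with the neighbours of the reacting atoms. N5 in the substrate carries an ethyl group and two ring methylene carbons: three carbon neighbours and no hydrogen. C6 in the bromoethane carries a methyl group, two hydrogens and Br1. The methoxy group, the amino group, the cyano group and the methylphenyl ring stand elsewhere on the ring system, on atoms that are not bonded to N5. Neither reactant bears a formal charge.

As drawn, the step is a halide displacement at carbon by a tertiary amine.

One bond forms, N5-C6, and one breaks, C6-Br1. The product side shows N5 with four carbon neighbours and a formal positive charge, beside a bromide anion.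

For what comes next, GFN2-xTB yielded charges and Wiberg bond orders. How long are the forming and breaking bonds at the transition state? The calculation finds lengths of 1.98 Å for N5-C6 and 2.53 Å for C6-Br1 at the saddle. Set beside these are a C6-Br1 distance of 1.96 Å at the start of the path and an N5-C6 distance of 1.52 Å at the path's end.

What bond orders go with those distances at the transition state? The optimised structure shows an N5-C6 bond order of 0.35 at the saddle, beside a C6-Br1 bond order of 0.53.

Which partner gives electrons? The substrate has given up charge at the transition state, while the bromoethane has taken up charge at the saddle point.

Now you can ask how high the step is. Values are gas-phase electronic energy, counted from the isolated molecules, except where stated. The energies and structures were obtained with a neural network potential named OrbMol v2. This step has a barrier that comes to 24.1 kcal/mol. The barrier is that of a single starting conformer. The potential imitates ωB97M-V in def2-TZVPD.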